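The first molecule, `CC(=O)N[c:9]1o[cH:7][cH:1][cH:6]1`, is a five-membered ring holding one oxygen atom. C9 and C7 both sit next to that ring oxygen. C9 carries the nitrogen of an acetamide group, while C7 carries only a hydrogen. C1 and C6 are the two remaining ring carbons, each with one hydrogen. The second molecule, `C[N:3]=[O:4]`, is small: a methyl group on N3, and N3 doubly bonded to O4.

What has to change to reach `CC(=O)N[C@:9]12O[C@H:7]([CH:1]=[CH:6]1)[N:3](C)[O:4]2`? Two bonds form: C7-N3 is a new bond, and C9-O4 is a new bond. The drawn structures show the other changes. C7-C1 drops to a single bond, C6-C9 drops to a single bond, and N3-O4 drops to a single bond. C1-C6 rises to a double bond. The methyl group stays on N3 and the acetamide group stays on C9, which in the product is bonded to two oxygen atoms and one nitrogen atom.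

What does the saddle point look like? The reacting atoms form a ring of six atoms there, and the arrangement is endo. Its structure, like those of the minima on both sides, was optimised at B3LYP-D3(BJ)/def2-SVP in the gas phase; every other level enters as a single point on those structures.

How high is the barrier, and how does its value differ from one level to another? A convention is needed before any energy appears: unless something else is named, an energy here is an electronic energy at B3LYP-D3(BJ)/def2-SVP in the gas phase, and a barrier is counted from the separated molecules.

What is the part of the dispersion term at the level of the geometry? In the calculation, at B3LYP-D3(BJ)/def2-SVP, in electronic energy, the D3(BJ) dispersion term lowers the barrier, counted from the separated molecules, by 6.2 kcal/mol.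

What does a change to another level with another basis set do? For this saddle point, going from B3LYP-D3(BJ)/def2-SVP to M06-2X/6-311+G(d,p)//B3LYP-D3(BJ)/def2-SVP, in electronic energy in the gas phase, raises the barrier, counted from the separated molecules, by 5.0 kcal/mol.

And the remaining level? Here going from B3LYP-D3(BJ)/def2-SVP to ωB97M-V/def2-TZVP//B3LYP-D3(BJ)/def2-SVP, in electronic energy in the gas phase, raises the barrier, counted from the separated molecules, by 5.4 kcal/mol.

With the shifts told, which barriers stand behind them? The starting value is a 7.5 kcal/mol barrier in electronic energy above the separated molecules at B3LYP-D3(BJ)/def2-SVP in the gas phase. With the dispersion term left out, the computed value is a 13.7 kcal/mol barrier in electronic energy above the separated molecules at B3LYP/def2-SVP//B3LYP-D3(BJ)/def2-SVP in the gas phase. Next comes a 12.5 kcal/mol barrier in electronic energy above the separated molecules at M06-2X/6-311+G(d,p)//B3LYP-D3(BJ)/def2-SVP in the gas phase. The series of barriers closes with a 12.9 kcal/mol barrier in electronic energy above the separated molecules at ωB97M-V/def2-TZVP//B3LYP-D3(BJ)/def2-SVP in the gas phase.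

Where does the product lie against the two separate molecules? The level of the geometry yields a reaction energy of -5.1 kcal/mol in electronic energy between the separate, relaxed molecules of the two sides at B3LYP-D3(BJ)/def2-SVP in the gas phase. Leaving out the dispersion term leads to a reaction energy of 0.7 kcal/mol in electronic energy between the separate, relaxed molecules of the two sides at B3LYP/def2-SVP//B3LYP-D3(BJ)/def2-SVP in the gas phase. The single points on the same structures give a reaction energy of -8.6 kcal/mol in electronic energy between the separate, relaxed molecules of the two sides at M06-2X/6-311+G(d,p)//B3LYP-D3(BJ)/def2-SVP in the gas phase and a reaction energy of -9.7 kcal/mol in electronic energy between the separate, relaxed molecules of the two sides at ωB97M-V/def2-TZVP//B3LYP-D3(BJ)/def2-SVP in the gas phase.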